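At the reactant end of the path, before any bond has started to change, one molecule stands on the left of the arrow and two stand on the right: `CC(=O)N[C@]1(C)C[C@H:6]2[CH:8]=[N:9][C@:1]1(C)[N:3]=[N:7]2>>CC(=O)N[C@]1(C)C[CH:6]=[CH:8][N:9]=[C:1]1C.[N:7]#[N:3]`.

The step drawn here, read from left to right, is a retro-Diels-Alder loss of dinitrogen from the bicyclic adduct of an azine and an alkene.

What is the molecule at this end? It is a bicycle with two bridgehead carbons, C1 and C6, joined by three bridges of two atoms each. One bridge is the pair N3 and N7, held by a double bond, with N3 on C1 and N7 on C6. The second bridge is the pair N9 and C8, also held by a double bond, with N9 on C1 and C8 on C6. The third bridge is made of two unlabelled carbons: a methylene group on C6 and a quaternary carbon on C1. Any two of the bridges close a six-membered ring, and the bicycle holds three such rings.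

What do the reacting atoms carry? C1 bears a methyl group. Its neighbour, the quaternary carbon, bears a second methyl group and an acetylamino group, attached through the amide nitrogen. C6 bears one hydrogen and has the methylene group as its neighbour. C8 bears one hydrogen. N3, N7 and N9 bear no substituent.

Which bonds break? C1-N3 breaks and N7-C6 breaks. These two bonds tie the nitrogen bridge to the bridgeheads, and no new bond forms between atoms that were apart. N3 and N7 leave as `[N:7]#[N:3]`. N3-N7 is drawn double in the bicycle and triple in dinitrogen.

What becomes of the atoms left behind? C1-N9 rises to a double bond. C6-C8 rises to a double bond. C8-N9 drops to a single bond. The organic product is `CC(=O)N[C@]1(C)C[CH:6]=[CH:8][N:9]=[C:1]1C`, a single six-membered ring of C1, N9, C8, C6, the methylene group and the quaternary carbon. Its two double bonds are separated by the single bond between C8 and N9. C1 keeps its methyl group and C6 keeps its hydrogen, and both are stereocentres in the bicycle and carbons of a double bond in the ring. The quaternary carbon keeps its methyl and acetylamino groups and stands next to C1 on both sides of the arrow.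

Counted from the minimum at the reactant end of the path, the energies are electronic, at B3LYP-D3(BJ)/def2-SVP in the gas phase; how far a bond has come is measured by the share made of its change in Wiberg bond order from end to end of the path. This step's barrier is 7.1 kcal/mol and its reaction energy -33.9 kcal/mol. The saddle point has C1-N3 at 1.82 Å (bond order 0.56) and N7-C6 at 1.83 Å (bond order 0.58).

There the two breaking bonds have come 38% of their way on the mean; in its class, 376 steps computed alike, the median is 39% and eight of ten lie between 36% and 42%: this step lies inside that span. Up to a reaction energy of -35.3 kcal/mol, their median, these steps make up the more downhill half, with saddle points at a median of 38%; the other half at 39%: within a point of each other: in this class the two halves do not part; this step is of the less downhill half. The 167 classes computed alike, cut in three by their median reaction energies: in the most downhill third (-107.9 kcal/mol to -35.0 kcal/mol) the classes' saddle points lie at a median of 26%, in the middle third at 39%, in the third at the uphill end (-7.8 kcal/mol to +38.4 kcal/mol) at 51%; this step's class, at -35.3 kcal/mol, is of the first third; for related steps textbooks know this direction, the more downhill the earlier the saddle point, as the Hammond postulate. Within 3 points of the median of this step's class: there lie eight of ten or more of its steps, and so much a next step of the class has to allow for.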